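`C[C:1](Br)=[CH2:9].Fc1cc(F)cc([C:4](=[O:3])[O:10][OH:7])c1>>C[C@:1]1(Br)[CH2:9][O:7]1.Fc1cc(F)cc([C:4]([OH:3])=[O:10])c1`

`C[C:1](Br)=[CH2:9].Clc1ccc([C:4](=[O:3])[O:10][OH:7])cc1>>C[C@:1]1(Br)[CH2:9][O:7]1.Clc1ccc([C:4]([OH:3])=[O:10])cc1`

The two reactions drawn here belong to one class: read from left to right, each is an epoxidation of an alkene by a peracid (the Prilezhaev reaction).

The 3,5-difluorophenyl member and the 4-chlorophenyl member share one alkene and one reacting unit. The alkene is a bromopropene: C1 carries the bromine and a methyl group, and C9 is the methylene end. The reacting unit is the peracid group on an aromatic ring: C4 is the carbonyl carbon, O3 the carbonyl oxygen, O10 the peroxide oxygen bonded to C4, and O7 the outer peroxide oxygen, which carries H7. In both members, C9-O7 and C1-O7 form, O7-O10 and O7-H7 break, and H7-O3 forms. C9-C1 drops to a single bond, C4-O3 drops to a single bond, and O10-C4 rises to a double bond. The changed group is the aryl ring on C4. In the 3,5-difluorophenyl member, this ring carries two fluorine atoms, each meta to the ring carbon bonded to C4. In the 4-chlorophenyl member, it carries one chlorine atom, para to that carbon. The aryl group therefore sits on C4, next to O10, whose bond to O7 breaks, and the halogen atoms lie further off on the ring. The products are an epoxide, with a three-membered ring of two carbons and one oxygen, and a benzoic acid that retains the aryl ring of its member.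

A gap is called only where it is larger than 1.0 kcal/mol; the numbers compared are barriers at B3LYP-D3(BJ)/def2-SVP in the gas phase; both kinds of energy rest on the geometries computed at B3LYP-D3(BJ)/def2-SVP, and the harmonic frequencies are computed there too; the two barriers have one kind of zero: the separated molecules; for the free energies every molecule counts as an ideal gas at 1 atm and 298.15 K; the free energy, unlike the electronic energy, counts that two separate molecules give up free motion to reach one saddle point. In electronic energy the calculation gives 12.8 kcal/mol for the 3,5-difluorophenyl member and 13.9 kcal/mol for the 4-chlorophenyl member; the gap is 1.1 kcal/mol, and the lower barrier is the 3,5-difluorophenyl member's. The 3,5-difluorophenyl member's barrier stands at 23.6 kcal/mol and the 4-chlorophenyl member's at 24.7 kcal/mol in free energy; the 3,5-difluorophenyl member's is the lower by 1.1 kcal/mol. The barriers move by +10.8 kcal/mol for the 3,5-difluorophenyl member and by +10.8 kcal/mol for the 4-chlorophenyl member between electronic energy and free energy: taken as the 4-chlorophenyl member's barrier less the 3,5-difluorophenyl member's, the gap is +1.1 kcal/mol before the change and after, no move to the tenth. Over 551 counted pairs, made of 404 reactions of this class, a single barrier moves by a median of 10.9 kcal/mol, the gap of a pair by a median of 0.3 kcal/mol, signs left aside; eight of ten gaps keep within 0.8 kcal/mol; counted over the 390 pairs whose gap is called in electronic energy: the same order in free energy in 361, the other order in none, too close to call in 29; this pair is one of those counted. Turning to a further pair of the class, the gap in electronic energy stands for the gap in free energy, give or take 0.8 kcal/mol in eight cases of ten; the barriers themselves move at least twice as far: 10.9 kcal/mol in the median against 0.3 kcal/mol; these numbers leave aside how near the harmonic treatment comes to the truth. The gap of this pair moves by 0.0 kcal/mol, which lies within the 0.8 kcal/mol of eight in ten; the 3,5-difluorophenyl member has the lower barrier in electronic energy and in free energy alike: the order holds.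

How often such an estimate holds was counted on some computed cases of the class; for further cases it may hold less often.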